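Both paths in this case begin from the same pair of molecules, the nitrone `c1ccc([N+:3](=[CH2:2])[O-:1])cc1` and the terminal alkyne `c1coc([C:5]#[CH:7])n1`. In the nitrone, N3 bears a phenyl group and the formal positive charge, O1 bears the formal negative charge, and C2 is a methylene end. The two alkyne carbons are distinct: C5 carries the oxazole ring, joined through the ring carbon that lies between the ring oxygen and the ring nitrogen, while C7 carries a hydrogen. Whichever way the partners combine, C2 and O1 each take up one alkyne carbon, two bonds form, and a five-membered ring closes through O1, N3, C2, C5 and C7. In either product C2-N3 drops to a single bond, C5-C7 drops from a triple to a double bond, and the phenyl group and the oxazole ring remain as drawn.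

The fork lies in which alkyne carbon goes to which end of the nitrone. The substituted carbon at carbon path is drawn as `c1ccc([N+:3](=[CH2:2])[O-:1])cc1.c1coc([C:5]#[CH:7])n1>>c1ccc([N:3]2[CH2:2][C:5](c3ncco3)=[CH:7][O:1]2)cc1`. Its new bonds are C2-C5 and O1-C7, and the ring of its product `C1=C(c2ncco2)CN(c2ccccc2)O1` has the oxazole-bearing carbon attached to the methylene carbon. The substituted carbon at oxygen path is drawn as `c1ccc([N+:3](=[CH2:2])[O-:1])cc1.c1coc([C:5]#[CH:7])n1>>c1ccc([N:3]2[CH2:2][CH:7]=[C:5](c3ncco3)[O:1]2)cc1`. Here the new bonds are C2-C7 and O1-C5, and the ring of the product `[CH:7]1=[C:5](c2ncco2)[O:1][N:3](c2ccccc2)[CH2:2]1` has the oxazole-bearing carbon attached to O1. The two products are isomers.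

Three questions stand open. What do the two saddle points look like? How high does each one stand? And in what respects do they differ? Charges are IAO charges and bond orders are Wiberg bond orders in the IAO basis, at B3LYP-D3(BJ)/def2-SVP.

Geometry comes into view with the two forming bonds of each path, and at each saddle point the reacting atoms form a ring of five atoms. Taking the paths in the order of the fork, the optimised structure has C2-C5 at 2.25 Å and O1-C7 at 2.13 Å at the transition state of the substituted carbon at carbon path. Its rival shows C2-C7 at 2.12 Å and O1-C5 at 2.34 Å at the transition state of the substituted carbon at oxygen path.

How high do these two saddle points stand? The setting, unless another is named: electronic energy, ωB97M-V/def2-TZVP//B3LYP-D3(BJ)/def2-SVP, the gas phase, with a barrier measured from the separated molecules. In the calculation, from the substituted carbon at oxygen path to the substituted carbon at carbon path the barrier in electronic energy above the separated molecules at ωB97M-V/def2-TZVP//B3LYP-D3(BJ)/def2-SVP in the gas phase goes down by 2.7 kcal/mol, from 7.9 kcal/mol to 5.2 kcal/mol. As a verdict on the computed heights, the substituted carbon at carbon path is favoured over the substituted carbon at oxygen path, of the paths computed.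

What, then, distinguishes the two saddle points? Position along the reaction coordinate is one thing to ask about, and here the transition state is early in both paths. Which of the two new bonds has come further at each saddle point? For the pairing that joins C5 to O1, at the transition state of the substituted carbon at oxygen path, C2-C7 is further along than O1-C5. For the opposite pairing, at the transition state of the substituted carbon at carbon path, C2-C5 and O1-C7 are about equally far along.

Charges are the next question, beginning with the nitrone ends, where the two paths are about the same in the charge on C2 and the charge on O1, all at the transition state. What, then, do the alkyne carbons carry? C5 remains the carbon with the oxazole ring in both structures, and C7 the carbon with the hydrogen. One saddle point has a charge of -0.20 e on C7 at the transition state of the substituted carbon at oxygen path, beside a charge of -0.02 e on C5. The other has a charge of -0.11 e on C5 at the transition state of the substituted carbon at carbon path, beside a charge of -0.12 e on C7.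

How do the two isomeric products compare, each against the starting pair? In the calculation, the reaction energy in electronic energy between the separate, relaxed molecules of the two sides at ωB97M-V/def2-TZVP//B3LYP-D3(BJ)/def2-SVP in the gas phase on the substituted carbon at carbon path, -59.5 kcal/mol, is lower than that on the substituted carbon at oxygen path, -55.4 kcal/mol.

One further comparison of the two saddle points remains. The barrier in electronic energy above the separated molecules at B3LYP-D3(BJ)/def2-SVP in the gas phase on the substituted carbon at oxygen path, 1.6 kcal/mol, is higher than that on the substituted carbon at carbon path, 0.4 kcal/mol.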